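Let us start with what stands on the board, the reactant `C[C:1](C)(C)[NH:6][C:3](N)=[O:4]`. C1 is a quaternary carbon: it carries three methyl groups and is joined to N6. N6 keeps one hydrogen and sits on the carbonyl carbon C3, which also bears an amino group and the oxygen O4. In the product `[H]/[N:6]=[C:3](\N)[O:4][C:1](C)(C)C` the same C1, with its methyl groups, sits on O4. So the tert-butyl group moves across. C1-N6 breaks. C1-O4 forms. As drawn, N6-C3 rises to a double bond, and C3-O4 drops to a single bond. C3 keeps all its neighbours, and N6 keeps its hydrogen. The reacting atoms C1, N6, C3 and O4 close a ring of four atoms at the transition state.

What would we say from the structures alone? A forecaster who saw only the drawings expected cation character at the tertiary carbon, with the three methyl groups supporting the positive centre. The forecaster reasoned that the remaining fragment would carry negative charge shared between N6 and O4. Such a migration should therefore be easier than that of a methyl or primary group, yet the forecaster thought that an unassisted passage through a four-membered arrangement would still be costly. Because it pictured the event as dissociative, it expected the old bond to lengthen ahead of the contraction of the new one. The forecaster judged the product to be less stable than the reactant, so the saddle point should not come early. With the migrating carbon pictured roughly equidistant from N6 and O4, the forecaster concluded that the saddle point would be central. The path was expected to run as one event, with no plateau resembling an intermediate.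

Now we walk along the path, and we need two conventions. For the energies, barriers are counted from the minimum at the reactant end of the path; unless something else is named they are given in electronic energy, in the gas phase, at B3LYP-D3(BJ)/def2-SVP. For the bonds, bond orders are Wiberg bond orders in the IAO basis.

We stop at a point on the reactant side and look at the two distances from C1, one to N6 and one to O4: at 25% of the stretch of the path in which the bonds change the electronic energy at B3LYP-D3(BJ)/def2-SVP in the gas phase is 59.8 kcal/mol above the minimum at the reactant end of the path, with C1-O4 at 2.44 Å (bond order 0.05), C1-N6 at 2.11 Å (0.61).

At the top, the calculation gives a 72.8 kcal/mol barrier in electronic energy above the minimum at the reactant end of the path at B3LYP-D3(BJ)/def2-SVP in the gas phase. Right beside it we write the second level's value, a 73.8 kcal/mol barrier in electronic energy above the minimum at the reactant end of the path at ωB97M-V/def2-TZVP//B3LYP-D3(BJ)/def2-SVP in the gas phase. On the height of this climb, the blind forecast of 48.0 kcal/mol for the barrier in electronic energy above the minimum at the reactant end of the path at B3LYP-D3(BJ)/def2-SVP in the gas phase lies 24.8 kcal/mol under the calculated value.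

Where does the top lie among the bond changes? The blind forecast that the transition state would be central holds: judged by how far the bond changes have come, the transition state is central.

Next we go over to the product side and look at the same two distances from C1 again: at 97% of the stretch of the path in which the bonds change the electronic energy at B3LYP-D3(BJ)/def2-SVP in the gas phase is 41.7 kcal/mol above the minimum at the reactant end of the path, with C1-O4 at 1.66 Å (bond order 0.77), C1-N6 at 2.70 Å (0.01).

Do the two bonds at C1 change jointly or in turn? As to the sequence, the blind forecast that C1-N6 would change before C1-O4 along the path holds: along the path C1-N6 changes before C1-O4.

What remains is the form of the path as a whole, and here the forecast that the path would run in one stage holds: the path has a single stage.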